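Every bond of this molecule survives the step, and the start and the end are drawn alike: the pyrimidine, the lactam ring fused to it, the acetylated piperazine with its methyl groups, the benzyl group with its trifluoromethyl groups and the tolyl ring all stay attached as they are.

`CC(=O)N1[C@H](C)CN(c2nc3[c:6]([c:2](-[c:9]4[c:5]([CH3:1])ccc[cH:8]4)[n:4]2)[C:7](=O)N(Cc2cc(C(F)(F)F)cc(C(F)(F)F)c2)C[C@@H](C)CO3)C[C@@H]1C`

Read the moving part off the drawing: it is C2-C9, which ties the pyrimidine to the tolyl ring. What kind of step is this, then? The step is a turn about the single bond between two aromatic rings, through the point where they lie in one plane. Which atoms flank that bond? Of the four atoms beside the axis, N4 is bare, C6 belongs to a fused ring, C8 bears a hydrogen and C5 bears a methyl group.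

The forecaster, given only the drawing, took this route as the easier of the flat passages, with the large groups on opposite sides. The methyl group on C5 was expected to brush past the lone pair of N4 at little cost, about what a slightly crowded aryl pyridine pays. The real cost was placed at H8 being driven into C7, for the lactam carbonyl, held in the medium ring and likely twisted from the pyrimidine plane, cannot swing fully away, and C7 then acts like a bulky ortho substituent. Both contacts were thought to splay the bond C2-C9 outward, with in-plane bending and some ring puckering giving relief and the conjugation gained in the flat form paying back only a little. That reasoning set the barrier somewhat above that of a singly ortho-substituted biaryl. For the start, the forecaster pictured the rings strongly twisted yet short of perpendicular, as N4 is small and some conjugation survives, with contact between the tolyl ring and the lactam perhaps nudging the angle.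

Now turn to the calculation. Read each energy as a gas-phase electronic energy and each barrier as the height above the first minimum; a free energy is named as such. Trained on ωB97M-V/def2-TZVPD data, the neural network potential OrbMol v2 supplied geometries and energies; only one starting conformer was followed. What does the passage cost you? The path carries a barrier of 14.2 kcal/mol in electronic energy, and 15.8 kcal/mol as a free energy of activation (298 K, low modes after Grimme) stands beside it. The step ends 1.2 kcal/mol above where it began in electronic energy. Counted in free energy, end minus start is 1.4 kcal/mol. You also read a return barrier of 13.0 kcal/mol in electronic energy.

What does the top look like? At the top C6 faces C8 and N4 faces C5. At the top the dihedral angle C6-C2-C9-C5 comes to 180°. The angle between the two ring planes is about 85° at the outset, 1° at the top and about 75° at the finish. At the top C7···H8 is down to 2.08 Å. Cross to the other edge of the tolyl ring: the nearest approach on that side is N4···H1 at 2.43 Å. C2-C9 is 1.49 Å at the outset, 1.51 Å at the top and 1.49 Å at the finish. The angle N4-C2-C9 reads 115° at the top, against 116° at the outset and 116° at the finish.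

How did the forecast fare? The forecast of 9.0 kcal/mol for the barrier was 5.2 kcal/mol too low. The guess for the twist at the start, 65°, lay about 20° too narrow. And the rival passage? The other way through the plane, with C6 facing C5, was not computed.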